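The forecaster thought first of a double hydrogen transfer in one transition state. It pictured six atoms in a closed loop of shifting bonds, and it expected no radical or ionic intermediate to be needed.

What can be read off the drawings is this. The reactants are the methoxy alkyne `CO[C:1]#[CH:9]` and propene, `C=[CH:8][CH3:6]`. The products are the vinyl ether `CO[CH:1]=[CH2:9]` and allene, `C=[C:8]=[CH2:6]`. C1 carries the methoxy oxygen and C9 is the terminal alkyne carbon. C8 is the middle carbon of propene and C6 is its methyl carbon. C1-H8 forms and C9-H6 forms. C8-H8 breaks and C6-H6 breaks. C6-C8 rises to a double bond, and C1-C9 drops to a double bond. The ring of reacting atoms is C1, H8, C8, C6, H6 and C9.

On where the transition state sits, the forecaster reasoned that making allene from propene would cost a great deal. It thought that turning the alkyne into an alkene would repay almost the same amount. The step should therefore be close to thermoneutral, and the forecaster expected a central transition state.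

On the two forming bonds, the forecaster judged the two transfers to be unequal. H6 was thought to leave a weak allylic bond and to arrive at the electron-richer alkyne carbon, so C9-H6 should be the shorter forming bond. H8 was thought to leave a strong vinylic bond, so C1-H8 should be the longer forming bond.

On the barrier, the forecaster argued that breaking a strong vinylic bond should make the climb high even with a small reaction energy. It expected the methoxy group to bring some relief by polarizing the alkyne, but it thought that this would not make the step facile.

Now the calculation, geometry to begin with. The saddle point shows 1.38 Å for C1-H8 and 1.39 Å for C9-H6 and 1.30 Å for C8-H8 and 1.34 Å for C6-H6 at the transition state. Among the forming bonds, C1-H8 at the transition state, 1.38 Å, and C9-H6, 1.39 Å, are about the same. Among the breaking bonds, C6-H6 at the transition state, 1.34 Å, is longer than C8-H8, 1.30 Å.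

Lengths of different bonds are awkward to set against each other, and bond orders help here; the bond orders are of Wiberg's kind, in the IAO basis and the charges are IAO charges, at B3LYP-D3(BJ)/def2-SVP on the data set's geometries. The calculation gives C1-H8 with a bond order of 0.41 at the transition state and C9-H6 with a bond order of 0.43. For the bonds that break, the bond order of C8-H8 at the transition state, 0.51, and that of C6-H6, 0.51, are about the same. The carbon skeletons show C6-C8 with a bond order of 1.31 at the transition state and C1-C9 with a bond order of 2.20. On how far the change has come: the four forming and breaking bonds have made 45% of their change in bond order on average. For the two forming bonds, at the transition state, C9-H6 and C1-H8 are about equally far along. The calculation also gives a synchronicity of 0.98 at the transition state.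

The charges say something about the two hydrogens. The calculation gives a charge of 0.13 e on H8 at the transition state and a charge of 0.15 e on H6. The two alkyne carbons carry a charge of 0.11 e on C1 and a charge of -0.38 e on C9.

Next the energies, and their convention needs stating: the level is B3LYP-D3/TZVP in the gas phase and the energies are given in electronic energy, unless something else is named; a barrier is counted from the separate reactants, each as the data set optimised it on its own. The energies are the RGD1 data set's own, at B3LYP-D3/TZVP; the set assigned the saddle point to this reaction with a trained classifier and reports no path followed from it at a DFT level; bond orders and charges are ours, at B3LYP-D3(BJ)/def2-SVP on the data set's geometries. The calculation gives a 50.5 kcal/mol barrier in electronic energy at B3LYP-D3/TZVP in the gas phase (above the separate reactants, each as the data set optimised it on its own). For the balance between the two sides it gives a reaction energy of -14.3 kcal/mol in electronic energy at B3LYP-D3/TZVP in the gas phase (between the molecules of the two sides, each as the data set optimised it on its own). At this level the step is more downhill than the forecaster's guess of close to thermoneutral. The way back to alkyne and propene has a 64.9 kcal/mol reverse barrier in electronic energy at B3LYP-D3/TZVP in the gas phase (above the separate products, each as the data set optimised it on its own).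

That leaves the guesses, one by one. On the height of the climb, the blind forecast of 52.0 kcal/mol for the barrier in electronic energy at B3LYP-D3/TZVP in the gas phase (above the separate reactants, each as the data set optimised it on its own) came out 1.5 kcal/mol too high, which counts as a hit. On the place of the saddle point, the blind forecast that the transition state would be central holds: this is a central transition state. On the bond to the carbon that bears the methoxy group, the blind forecast of 1.48 Å for C1-H8 at the transition state came out 0.10 Å too long, which counts as a hit. On the bond to the terminal carbon, the forecast of 1.38 Å for C9-H6 came out 0.01 Å too short, which counts as a hit.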